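`c1c(ccc(O)c1)C(C(=O)c1ccc([c:6]c1O[C@@H]1O[C@@H](C)[C@@H]([C@H]([C@H]1O)O)O)OC[CH:1]=[CH2:7])=O`

C1-C6 and C7-C1 are the two bonds to watch in this step: `c1c(ccc(O)c1)C(C(=O)c1ccc([c:6]c1O[C@@H]1O[C@@H](C)[C@@H]([C@H]([C@H]1O)O)O)OC[CH:1]=[CH2:7])=O>>O1c2ccc(c([c:6]2[C@H:1](C1)[CH2:7])O[C@@H]1O[C@@H](C)[C@@H]([C@H]([C@H]1O)O)O)C(C(=O)c1ccc(O)cc1)=O`. C1-C6 forms. C7-C1 becomes single. The drawn structures mark no bond as breaking. The drawing shows a five-membered ring closure by an aryl radical onto an allyl group.

Now the neighbours. In the reactant, C6 is the ring carbon with the unpaired electron, and it bears no hydrogen. Both of its ring neighbours carry oxygen: one holds the allyl ether oxygen, the other the oxygen linked to the sugar ring. The carbon beside that second neighbour bears two adjacent carbonyl groups, which end in a hydroxyphenyl ring. C1 is the inner alkene carbon, joined to the methylene next to the ether oxygen, and C7 is the terminal alkene carbon. In the product, C1 is a ring carbon with one hydrogen, and C7 hangs off it as a methylene end with the unpaired electron.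

Questions for myself: how close are C1 and C6 in the transition structure, and what length does C7-C1 have there? The transition state shows C1-C6 at 2.27 Å at the transition state and C7-C1 measuring 1.35 Å at the saddle point. Set beside those lengths stand C7-C1 measuring 1.32 Å at the path's reactant end, C7-C1 measuring 1.49 Å at the path's end and C1-C6 measuring 1.52 Å at the path's end.

Energies next, under one convention: barriers count from the reactant-side minimum, in gas-phase free energy (Grimme's treatment of low modes, 298 K, 1 atm). The neural network potential OrbMol v2 provided both geometries and energies.

How high is the climb? The calculation yields a barrier of 3.9 kcal/mol. And where does the step finish? Computed for the step as drawn, there is a reaction energy of -29.3 kcal/mol, between the minima at either end. The path was traced from a single starting conformer. The potential mimics ωB97M-V in def2-TZVPD.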